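Let us read the board from left to right: `c1ccc([N+:2](=[CH2:4])[O-:3])cc1.c1cc([C:1]#[CH:7])ccn1>>c1ccc([N:2]2[CH2:4][C:1](c3ccncc3)=[CH:7][O:3]2)cc1`. On the left stands N2, which carries a phenyl ring, a formal positive charge, a double bond to the methylene carbon C4 and a single bond to O3. O3 carries the formal negative charge. The other partner holds the triple bond C1-C7: C7 carries a hydrogen, and C1 carries a pyridine ring, joined through the ring carbon opposite the ring nitrogen.

Now the right side of the arrow. Two bonds form, C4-C1 and O3-C7. C4 meets the carbon that bears the pyridine ring, and O3 meets the carbon that bears the hydrogen. The atoms N2, C4, C1, C7 and O3 stand in a ring of five, the phenyl ring stays on N2, and the pyridine ring stays on C1. C4-N2 drops to a single bond. C1-C7 is drawn triple on the left of the arrow and double on the right. N2 and O3 carry no formal charge in the ring as drawn.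

The step drawn here, read from left to right, is a 1,3-dipolar cycloaddition of a nitrone to an alkyne.

What the drawing leaves open is where the transition state lies and how the two new bonds share the path. We walk along it from the reactant end. The level is B3LYP-D3(BJ)/def2-SVP in the gas phase, the energies are given in electronic energy and a barrier is counted from the complex of the two partners, unless something else is named. Throughout, by bond order is meant the Wiberg bond order in the IAO basis.

The atoms to watch are C4 and C1 on one side of the new ring, and O3 and C7 on the other. 1% of the way along the stretch of the path in which the bonds change, the electronic energy at B3LYP-D3(BJ)/def2-SVP in the gas phase lies 6.1 kcal/mol above the complex of the two partners; C4-C1 measures 2.78 Å (bond order 0.04), O3-C7 measures 2.47 Å (0.07).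

Where does the transition state lie? The transition state comes at 39% of the stretch of the path in which the bonds change. At this saddle point the calculation finds a barrier that comes to 13.5 kcal/mol in electronic energy above the complex of the two partners at B3LYP-D3(BJ)/def2-SVP in the gas phase. Beside it stands a barrier that comes to 16.1 kcal/mol in electronic energy above the complex of the two partners at ωB97M-V/def2-TZVP//B3LYP-D3(BJ)/def2-SVP in the gas phase.

How far have the two forming bonds come at the transition state? The two forming bonds have made 30% of their change in bond order at the transition state, on average: by that measure (under 40% early, over 60% late) it is early; where it lies on the way, in per cent of the stretch, is another measure.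

The path runs in one stage. Do O3-C7 and C4-C1 change together, or one after the other? Along the path O3-C7 and C4-C1 change together. And where along the stretch does each new bond reach the midpoint of its change? O3-C7 has made half of its change by 52% of the stretch of the path in which the bonds change, and C4-C1 has made half of its change by 53% of that stretch.

Past the saddle point, the atoms to look at are again C4, C1, O3 and C7. 50% of the way along the stretch of the path in which the bonds change, the electronic energy at B3LYP-D3(BJ)/def2-SVP in the gas phase lies 11.5 kcal/mol above the complex of the two partners; C4-C1 measures 2.14 Å (bond order 0.44), O3-C7 measures 1.90 Å (0.51).

From the point at 50% of that stretch the energy has 58.9 kcal/mol yet to fall to the minimum at the product end of the path. Next comes a reaction energy that comes to -47.4 kcal/mol in electronic energy between the minima at the two ends of the path at B3LYP-D3(BJ)/def2-SVP in the gas phase.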